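`C[C@@]1(C2=CCc3ccccc32)Cc2ccccc2[C:2]1=[O:9].[FeH2:7]<-1<-2(<-[NH:1](CC[P:3]1(C(C)C)C(C)C)CC[P:4]2(C(C)C)C(C)C)<-[C-]#[O+]`

I start with the organic partner, an indanone. C2 is double-bonded to O9 and sits in a five-membered ring fused to a benzene ring. The ring carbon beside C2 carries a methyl group and an indenyl group. No drawn bond ties this ketone to iron. Here are the indanone and its iron partner.

`C[C@@]1(C2=CCc3ccccc32)Cc2ccccc2[C:2]1=[O:9].[FeH2:7]<-1<-2(<-[NH:1](CC[P:3]1(C(C)C)C(C)C)CC[P:4]2(C(C)C)C(C)C)<-[C-]#[O+]>>C[C@@]1(C2=CCc3ccccc32)Cc2ccccc2[C@@H:2]1[O-:9].[FeH+:7]<-1<-2(<-[P:4](C(C)C)(C(C)C)CC[NH:1]2CC[P:3]1(C(C)C)C(C)C)<-[C-]#[O+]`

In the drawing an arrow marks a bond for which the ligand gives both electrons. What sits on the metal? The ligands on Fe7 at the start include carbon monoxide and an amine pincer with two diisopropylphosphino arms. I also find H7a and H7b bonded to Fe7, and H1 on N1. P3 and P4 both stay on Fe7 across the drawing. On the end side I read a negative charge on O9 and a positive charge on Fe7. The step is a hydride transfer from iron to a carbonyl carbon, which gives an ion pair. In the drawing C2-H7b forms while Fe7-H7b breaks. The structures and energies were taken from OrbMol v2 (a neural network potential). The two drawn molecules make up one complex at the start.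

The forecaster saw the structures, the type of step, the method and a remark on the start, but no number. The forecaster saw H7b on an electron-rich iron, fed by the phosphine arms, the amine and the second hydride, with the carbon monoxide taking back only part of that density. It judged the hydride a good donor and the aryl ketone a fair acceptor, if a little dulled by conjugation with its ring. The quaternary carbon beside C2 and the isopropyl groups on P3 and P4 seemed to crowd the approach. The forecaster also pictured H1 hydrogen-bonding to O9, which would organise the partners, ease the growing alkoxide and leave the nitrogen-hydrogen bond intact in an outer-sphere transfer. Charge separation in the gas phase looked costly, yet that contact and electrostatic attraction promised a tight pair, so the step was judged mildly uphill, not strongly so. The barrier was judged moderate, with crowding offsetting the hydride's strength. It reasoned that an uphill step pointed to a somewhat late saddle point.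

Now the energies. OrbMol v2 aims to copy ωB97M-V/def2-TZVPD; a small network trained at this level on similar steps corrected the electronic energies. The complex was taken as a singlet throughout. Gas-phase electronic energy is meant, counted from the starting form. I get a barrier that comes to 16.7 kcal/mol. Just one starting conformer and arrangement of the partners was followed. For the barrier the guess was 12.0 kcal/mol, 4.7 kcal/mol too low. And the end of the step? The second minimum sits 14.9 kcal/mol above the first. The guess for the end minus the start, 6.0 kcal/mol, lay 8.9 kcal/mol too low. That leaves 1.8 kcal/mol for the reverse step. In one direction, forward or back, the barrier lies near the error of the method. Zero-point energy is not part of the electronic energies, and a hydrogen moves in this step. This is a single step of the cycle, from a complex taken as formed.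

I take the bonds at H7b next. C2-H7b is 1.55 Å at the saddle. On C2-H7b in the transition structure the forecaster offered 1.62 Å, which is 0.07 Å too long. At the transition state Fe7-H7b reads 1.69 Å. For Fe7-H7b in the transition state the forecast stood at 1.72 Å, 0.03 Å too long. What links the ketone to the amine? O9···H1 is 1.79 Å at the saddle point, and at the transition state N1-H1 stands at 1.03 Å. O9-C2 is 1.25 Å at the saddle point. I check the rest of the iron. At the transition state Fe7-H7a measures 1.54 Å. At the saddle point Fe7-P3 reads 2.23 Å, and Fe7-P4 is 2.20 Å at the saddle. No bond lengths are given for the start and the end, as too few were checked. Where does the transferred hydrogen finish? At the end H7b still bridges to Fe7, a contact that is not drawn. At the end H1 is still on N1 and holds O9, and the two ions lie together as a pair.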